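A methyl group and a fluorophenyl ring sit next to the reacting atoms in this step: `C[C:3]1=[CH:6][CH2:9][C:11](c2cccc(F)c2)=[CH:1][CH2:10]1>>C[c:3]1[cH:6][cH:9][c:11](-c2cccc(F)c2)[cH:1][cH:10]1.[H][H]`. As drawn, from left to right, this step is a loss of dihydrogen from a cyclohexa-1,4-diene to an arene.

Going around the six-membered ring of the reactant `C[C:3]1=[CH:6][CH2:9][C:11](c2cccc(F)c2)=[CH:1][CH2:10]1`, C3 carries the methyl group and is double-bonded to C6, which bears one hydrogen. C6 joins C9, a ring methylene carbon, and one of its two hydrogens is named H9. C9 joins C11, which carries a phenyl ring with fluorine at the meta position. C11 is double-bonded to C1, which bears one hydrogen. C1 joins C10, the other ring methylene carbon, with H10 as one of its two hydrogens, and C10 closes the ring back to C3. So each carbon that gives up a hydrogen has one neighbour with a substituent and one with a hydrogen alone: C9 has C11 and C6, C10 has C3 and C1. The two methylene carbons stand opposite each other across the ring, and so do C3 and C11.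

Two bonds to hydrogen break, H9-C9 and C10-H10, and one bond forms, H9-H10, which leaves as dihydrogen `[H][H]`. In the ring, C9-C6, C9-C11, C3-C10 and C10-C1 each gain double-bond character, while C6-C3 and C1-C11, double as drawn in the diene, become ring bonds of the arene. The product `C[c:3]1[cH:6][cH:9][c:11](-c2cccc(F)c2)[cH:1][cH:10]1` has a new arene ring in which C9 and C10 each bear one hydrogen, with the methyl group on C3 and the fluorophenyl ring on C11 still in place.

Electronic energies in the gas phase, barriers from the reactant at its lowest located minimum; both levels on geometries from B3LYP-D3(BJ)/def2-SVP. This step's barrier is 46.5 kcal/mol at B3LYP-D3(BJ)/def2-SVP and 50.1 kcal/mol at ωB97M-V/def2-TZVP: it moves by +3.6 kcal/mol. The 73 steps of its class computed alike show +3.6 kcal/mol in the median for that change, eight of ten between +3.2 kcal/mol and +4.0 kcal/mol: this step lies inside that span. The barrier at B3LYP-D3(BJ)/def2-SVP with the class's median added came within 0.4 kcal/mol of the barrier at ωB97M-V/def2-TZVP in eight of ten or more of these steps: allow for as much on a next step of the class. Held against this step: the sum, 50.1 kcal/mol, lies 0.0 kcal/mol from the barrier at ωB97M-V/def2-TZVP, 50.1 kcal/mol: inside the allowance.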